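Question: for the cycloaddition `Br[c:4]1[cH:3][cH:8]o[cH:9]1.O=C[CH:1]=[CH2:5]>>O=C[C@H:1]1[C@H:9]2O[C@H:8]([CH:3]=[C:4]2Br)[CH2:5]1` through its exo transition state, with the aldehyde group s-cis to the reacting double bond beside it, how high is the barrier, how long are the two forming bonds at the saddle point, and where on the path does that saddle point lie?

The forecaster could see the drawn structures, the bonds that change, the level and the medium; it could see no number of the calculation. What the drawings show is quickly told. Partner A is `Br[c:4]1[cH:3][cH:8]o[cH:9]1`, which bears C3, C4, C8 and C9, and partner B is `[CH2:5]=[CH:1]C=O`, which bears C1 and C5. In the five-membered ring of partner A the oxygen atom is bonded to both C8 and C9, and the bromine atom stands on C4, next to C9. In partner B the aldehyde group stands on C1, and C5 is the methylene end. C8-C5 forms and C9-C1 forms, so an oxygen-bridged bicyclic product results. C8-C3 drops to a single bond, C4-C9 drops to a single bond, C5-C1 drops to a single bond, and C3-C4 rises to a double bond. The reacting atoms form a ring of six atoms.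

From these drawings the forecaster reasoned as follows. It reasoned that the furan ring would have to give up its cyclic stabilisation, and that this should push the barrier above that of an open diene. The forecaster thought the aldehyde group would bring the barrier down again. The forecaster argued that the aldehyde group polarises partner B, so that the methylene end C5 should be the carbon reached most readily. The bromine atom was expected to send electron density toward C8 and away from C9, a premise that is probably mistaken, since π donation from bromine on C4 goes mainly to C9. The forecaster concluded that the contact at C8 should be the short one and the contact at C9 the long one. The step was expected to release only some energy, and the forecaster inferred that the saddle point should lie neither at the beginning nor at the end of the path.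

Now the calculation, beginning with the geometry. The optimised saddle point carries a single imaginary frequency of 503i cm-1. In that structure one finds C8-C5 at 1.96 Å at the transition state. The forecast of 2.10 Å for C8-C5 was 0.14 Å too long, which counts as a hit. The other contact is C9-C1 at 2.37 Å. On this second distance, the forecast of 2.55 Å for C9-C1 was 0.18 Å too long.

The next question is how far the bonds have come. Here by bond order is meant the Wiberg bond order in the IAO basis, by charge the IAO charge, at B3LYP-D3(BJ)/def2-SVP. In these terms C8-C5 has made 55% of its change in bond order at the transition state, and C9-C1 has made 31% of its change in bond order. On average the two forming bonds stand at 43% of their change in bond order. As to the place of the saddle point on the path, the blind forecast that the transition state would be central holds: the saddle point is central.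

What remains is the energy. For what follows, the level is ωB97X-D/def2-TZVP//B3LYP-D3(BJ)/def2-SVP in the gas phase and the energies are given in electronic energy, unless something else is named; a barrier is counted from the separated molecules. The product side is reached with a reaction energy in electronic energy between the separate, relaxed molecules of the two sides at ωB97X-D/def2-TZVP//B3LYP-D3(BJ)/def2-SVP in the gas phase that comes to -12.4 kcal/mol. A split of the climb into its parts is available on the geometry's own level: the 20.0 kcal/mol of electronic energy to distort partner A, the 12.8 kcal/mol of electronic energy to distort partner B and the electronic interaction energy of -18.4 kcal/mol between them add up to the barrier of 14.4 kcal/mol in electronic energy above the separated molecules at B3LYP-D3(BJ)/def2-SVP in the gas phase. The height asked for in the question is a 20.0 kcal/mol barrier in electronic energy above the separated molecules at ωB97X-D/def2-TZVP//B3LYP-D3(BJ)/def2-SVP in the gas phase. Against that value, the blind forecast of 16.5 kcal/mol for the barrier in electronic energy above the separated molecules at ωB97X-D/def2-TZVP//B3LYP-D3(BJ)/def2-SVP in the gas phase was 3.5 kcal/mol too low.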